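Notes to self on this step. Start at the reactant end of the path, where no bond has started to change yet. The step as drawn: `CO[C:7](=O)[C@@:8]1(C)[CH:2]=[CH:1][C:3](c2ccccc2Cl)=[CH:4]1>>CO[C:7](=O)[C@H:4]1[C:8](C)=[CH:2][CH:1]=[C:3]1c1ccccc1Cl`. As drawn, from left to right, this step is a [1,5]-sigmatropic shift of an acyl group around a cyclopentadiene ring.

The reactant is `CO[C:7](=O)[C@@:8]1(C)[CH:2]=[CH:1][C:3](c2ccccc2Cl)=[CH:4]1`. Its ring has five carbons, and going round it they run C8, C2, C1, C3, C4 and back to C8. C8 is the one saturated ring carbon. It carries no hydrogen: a methyl group and the ester group both sit on it, the ester joined through its carbonyl carbon, C7. With those two groups and two different ring neighbours, C8 is a quaternary stereocentre. The other four ring carbons hold two double bonds, one between C2 and C1 and one between C3 and C4, and a single bond joins C1 to C3. C2, C1 and C4 each carry one hydrogen. C3 carries the ortho-chlorophenyl group, an aryl ring with its chlorine on the carbon next to the point of attachment. So C4, the carbon that takes up the ester group, has C8 on one side and the aryl-bearing C3 on the other.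

Two bonds are in play as drawn, one of each kind. C7-C8 breaks. C7-C4 forms. C8 and C4 are bonded to each other on both sides of the arrow, so the ester group ends up one ring position along. The double bonds shift round the ring with it. C8-C2 rises to a double bond. C3-C1 rises to a double bond. C1-C2 drops to a single bond. C4-C3 drops to a single bond.

The product is `CO[C:7](=O)[C@H:4]1[C:8](C)=[CH:2][CH:1]=[C:3]1c1ccccc1Cl`. Its ring again has five carbons, and now C4 is the saturated one, with the ester group and its one hydrogen; C4 is the stereocentre here. C8 keeps its methyl group and C3 keeps the ortho-chlorophenyl group, and both now stand in double bonds, C8 to C2 and C3 to C1. No substituent other than the ester group changes its carbon. How far have C7-C4 and C7-C8 come at the saddle point, and where does that put this step among its kind?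

A bond's progress is the share made of its change in Wiberg bond order from end to end of the path; the energies, electronic, in the gas phase, at B3LYP-D3(BJ)/def2-SVP, count from the minimum at the reactant end of the path. This step's barrier is 24.7 kcal/mol and its reaction energy -6.6 kcal/mol. The saddle point has C7-C4 at 1.84 Å (bond order 0.46) and C7-C8 at 1.86 Å (bond order 0.45). 49%: so far, on the mean, the two forming and breaking bonds have come at the saddle point; over 184 steps of the class, computed alike, the median is 49%, and the middle eight tenths run from 48% to 52%: this step lies at that median. These steps split at their median reaction energy, -2.7 kcal/mol: the half with the lower reaction energies has its saddle points at a median of 49%, the other half at 50%: within a point of each other: in this class the two halves do not part; this step is of the half with the lower reaction energies. Beside two other classes computed alike, from the most downhill on, each with its median reaction energy and the median of how far the bonds have come at its saddle points: a retro-Diels-Alder loss of dinitrogen from the bicyclic adduct of an azine and an alkene, 376 steps: -35.3 kcal/mol, 39%; a transfer of two hydrogens from formic acid to a carbonyl group, drawn as one step, 198 steps: -17.6 kcal/mol, 42%; this step's class, 184 steps: -2.7 kcal/mol, 49%. Within 3 points of the median of this step's class: there lie eight of ten or more of its steps, and so much a next step of the class has to allow for.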